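Two separate molecules stand at the reactant end of the path, and a good deal can be read from their connectivity alone. The reaction as drawn is `Clc1ccc([C:1]#[N+:4][S-:8])cc1.CS[C:2]#[C:6]C>>CS[c:2]1[s:8][n:4][c:1](-c2ccc(Cl)cc2)[c:6]1C`. One molecule, `Clc1ccc([C:1]#[N+:4][S-:8])cc1`, holds a chain of three atoms, C1, N4 and S8. C1 carries the chlorophenyl ring and is triply bonded to N4, N4 bears a formal positive charge, and S8, at the other end of the chain, bears a formal negative charge. The other molecule, `CS[C:2]#[C:6]C`, has a triple bond between C2 and C6. C2 carries the methylsulfanyl group, and C6 carries a methyl group.

The right-hand side of the drawing is `CS[c:2]1[s:8][n:4][c:1](-c2ccc(Cl)cc2)[c:6]1C`. This product holds a new five-membered ring of one sulfur, one nitrogen and three carbon atoms. Two bonds form: C1-C6 and S8-C2. S8 and C1 are the two ends of the three-atom chain, and C2 and C6 are the two ends of the triple bond, so the ring closes end to end. Nothing is split off: the atoms of the product are those of the two molecules. The chlorophenyl ring, the methyl group and the methylsulfanyl group all stay on the carbon atoms that carried them, and S8 stays bonded to N4. The drawn product carries no formal charge.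

The step drawn here, read from left to right, is a 1,3-dipolar cycloaddition of a nitrile sulfide to an alkyne.

The drawing leaves two matters open: the height of the path and the place of the saddle point along it. As for conventions, the level is B3LYP-D3(BJ)/def2-SVP in the gas phase and the energies are given in electronic energy, unless something else is named; a barrier is counted from the complex of the two partners. Bond orders are Wiberg bond orders in the IAO basis.

How high is the barrier? The step carries a barrier in electronic energy above the complex of the two partners at B3LYP-D3(BJ)/def2-SVP in the gas phase that comes to 19.9 kcal/mol. Beside it stands a barrier in electronic energy above the complex of the two partners at ωB97M-V/def2-TZVP//B3LYP-D3(BJ)/def2-SVP in the gas phase that comes to 21.0 kcal/mol.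

Where does the transition state lie? The transition state comes at 24% of the stretch of the path in which the bonds change. Judged by how far the bond changes have come, the transition state is early. For the atoms C1 and C6, and for S8 and C2, 24% into the stretch of the path in which the bonds change, the electronic energy at B3LYP-D3(BJ)/def2-SVP in the gas phase stands at 19.9 kcal/mol above the complex of the two partners; C1-C6 is 2.31 Å long (bond order 0.23), S8-C2 is 2.69 Å long (0.23). S8-C2 and C1-C6 are about equally far along at the transition state. The path runs in one stage.

Returning to C1-C6 and S8-C2, 96% into the stretch of the path in which the bonds change, the electronic energy at B3LYP-D3(BJ)/def2-SVP in the gas phase stands at 46.6 kcal/mol below the complex of the two partners; C1-C6 is 1.48 Å long (bond order 1.16), S8-C2 is 1.90 Å long (1.05). At 96% of that stretch the path is not yet at its end: the energy there lies 20.4 kcal/mol above the minimum at the product end of the path. The calculation gives a -67.0 kcal/mol reaction energy in electronic energy between the minima at the two ends of the path at B3LYP-D3(BJ)/def2-SVP in the gas phase. With the geometries unchanged, a better level, ωB97M-V/def2-TZVP, gives this step a reaction energy of -76.4 kcal/mol.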